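`C[C:10](c1cc(F)cc(F)c1)=[CH2:4].C[C:9](=[O:3])[O:5][OH:8]>>C[C@:10]1(c2cc(F)cc(F)c2)[CH2:4][O:8]1.C[C:9]([OH:3])=[O:5]`

`C[C:10](c1c(F)c(F)c(F)c(F)c1F)=[CH2:4].C[C:9](=[O:3])[O:5][OH:8]>>C[C@:10]1(c2c(F)c(F)c(F)c(F)c2F)[CH2:4][O:8]1.C[C:9]([OH:3])=[O:5]`

The two reactions drawn here belong to one class: read from left to right, each is an epoxidation of an alkene by a peracid (the Prilezhaev reaction).

Same in both: the oxidant, peracetic acid, and the reacting core of the alkene. Each alkene has a methylene end, C4, double-bonded to C10, and C10 also carries a methyl group and an aryl ring. In the peracid, O8 is the terminal oxygen: it holds H8 and is bonded to O5. O5 is bonded to C9, which also carries a methyl group and a double bond to O3.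

The bond changes are identical for the 3,5-difluorophenyl member and the pentafluorophenyl member. C4-O8 forms, C10-O8 forms, O8-O5 breaks, O8-H8 breaks, and H8-O3 forms. C4-C10 drops to a single bond, C9-O3 drops to a single bond, and O5-C9 rises to a double bond. O8 now bridges C4 and C10. The product from each alkene is an epoxide, a three-membered ring of two carbons and one oxygen. The other product is acetic acid, with the former H8 on O3 and C9 double-bonded to O5.

The one change is the aryl ring on C10, an atom that gains a bond, so the ring stands directly on a reacting atom. The 3,5-difluorophenyl member has fluorine at the two meta positions and hydrogen at the other three ring positions. The pentafluorophenyl member has fluorine at all five, including the two ortho positions.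

Each structure is the one optimised in the gas phase, and the solvent model is laid on it by a single point; electronic energy and the level B3LYP-D3(BJ)/def2-SVP hold for every barrier here; gaps of 1.0 kcal/mol or less are left uncalled; the two barriers have one kind of zero: the separated molecules.

In the gas phase the calculation gives 11.3 kcal/mol for the 3,5-difluorophenyl member and 12.5 kcal/mol for the pentafluorophenyl member: the two lie 1.2 kcal/mol apart, and the 3,5-difluorophenyl member has the lower barrier.

The 3,5-difluorophenyl member's barrier stands at 9.8 kcal/mol and the pentafluorophenyl member's at 10.7 kcal/mol in a conductor-like polarizable continuum model of acetonitrile; with 0.9 kcal/mol between the two, the barriers are too close to call.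

The barriers move by -1.5 kcal/mol for the 3,5-difluorophenyl member and by -1.8 kcal/mol for the pentafluorophenyl member between the gas phase and the conductor-like model of acetonitrile; with its sign, as the pentafluorophenyl member's barrier less the 3,5-difluorophenyl member's, the gap reads +1.2 kcal/mol and then +0.9 kcal/mol: a move of 0.3 kcal/mol.

With 539 pairs of 397 reactions of this class counted, a barrier's move has a median size of 1.7 kcal/mol, a gap's move one of 0.5 kcal/mol, and eight of ten gaps move by no more than 1.3 kcal/mol; 380 of the pairs have a gap that is called in the gas phase: in the conductor-like model of acetonitrile the order is kept in 320 of these, turned round in 3 and too close to call in 57; the count holds this pair too.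

When a further pair of the class is taken up, take the gap in the gas phase as the estimate of the gap in the conductor-like model of acetonitrile, usually to within 1.3 kcal/mol; a barrier by itself moves by 1.7 kcal/mol in the median, at least twice as far as a gap (0.5 kcal/mol); these numbers are on the change of medium alone, not on how true the continuum model is.

This pair's gap moves by 0.3 kcal/mol, within the 1.3 kcal/mol that eight of ten keep; and the order that is called in the gas phase cannot be called in the conductor-like model of acetonitrile.

How often such an estimate holds was counted on some computed cases of the class; for further cases it may hold less often.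

B3LYP-D3(BJ)/def2-SVP puts the gas-phase barriers too low. On the same geometries ωB97M-V/def2-TZVP gives gas-phase barriers of 24.0 kcal/mol for the 3,5-difluorophenyl member and 24.5 kcal/mol for the pentafluorophenyl member, though it may overshoot there.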